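The reactant `C[C@H:3](C[NH:6][CH:1]=O)[OH:7]` carries a hydroxyl group, with oxygen O7, on the carbon C3, which also bears a methyl group and a hydrogen. One methylene group links C3 to the nitrogen N6, and N6 holds a hydrogen and the formyl carbon C1, which is doubly bonded to its own oxygen. The products are the three-membered nitrogen ring `C[C@@H:3]1C[NH:6]1` and the acid `O=[CH:1][OH:7]`. Four bonds differ between the two drawn sides. C3-N6 forms and closes the small ring. O7-C1 forms and hands the hydroxyl group to the formyl carbon. C3-O7 breaks, and N6-C1 breaks. The four reacting atoms C3, O7, C1 and N6 make up a ring of four atoms at the transition state.

What would one expect from these structures alone? The forecaster reasoned that attack of O7 on the formyl carbon should be an easy addition to a carbonyl group. It reasoned that the carbonyl oxygen could take up electron density and that C1 could readily become pyramidal. The forecaster judged the displacement of a hydroxyl oxygen from a saturated carbon by an amide nitrogen to be difficult. It therefore expected O7-C1 to be further along than C3-O7 at the saddle point, with a partly tetrahedral C1. The forecaster expected C3-O7 to be only moderately stretched, and it expected O7-C1 to be the shorter of the two contacts. The forecaster thought that the closing small ring, the weakened amide conjugation and charge separation in the gas phase should make the step costly.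

The geometry of the saddle point comes next. The calculation gives lengths of 2.13 Å for C3-N6 and 1.58 Å for O7-C1 and 2.50 Å for C3-O7 and 1.52 Å for N6-C1 at the transition state. For reference, the calculation places C3-O7 at 1.41 Å in the reactant as the data set optimised it and N6-C1 at 1.36 Å. On the forming oxygen contact: the blind forecast of 1.75 Å for O7-C1 at the transition state came out 0.17 Å too long. On the breaking oxygen contact: the forecast of 2.05 Å for C3-O7 came out 0.45 Å too short.

How far has each bond come in electronic terms? A word on the measure: the bond orders are of Wiberg's kind, in the IAO basis and the charges are IAO charges, at B3LYP-D3(BJ)/def2-SVP on the data set's geometries. For the two bonds to oxygen, C3-O7 has made 84% of its change in bond order at the transition state, and O7-C1 has made 62% of its change in bond order. For the two bonds to nitrogen, C3-N6 has made 46% of its change in bond order, and N6-C1 has made 36% of its change in bond order. The amide link keeps its hold at this point: the bond order of N6-C1 at the transition state, 0.84, is larger than that of C3-O7, 0.16. On the pair that was asked about: the blind forecast that O7-C1 would be further along than C3-O7 at the transition state does not hold: C3-O7 is further along than O7-C1 at the transition state. Over the whole set, on average the four forming and breaking bonds stand at 57% of their change in bond order at the transition state, and this is a central transition state. Does the departing oxygen carry extra charge? The calculation gives a charge of -0.56 e on O7 in the reactant as the data set optimised it and a charge of -0.62 e on O7 at the transition state.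

The remaining question is how high the saddle point stands. On convention: what follows is electronic energy at B97-D3/def2-mSVP in the gas phase wherever nothing else is named, with each barrier counted from the reactant as the data set optimised it. The energies at B97-D3/def2-mSVP are those of the data set of Grambow, Pattanaik and Green; the set checked that the motion of the imaginary mode fits the bonds that change and reports no path followed down from the saddle point; bond orders, charges and any energy named at B3LYP-D3(BJ)/def2-SVP are ours, on the data set's geometries. The calculation gives a barrier of 82.4 kcal/mol in electronic energy at B97-D3/def2-mSVP in the gas phase (above the reactant as the data set optimised it). On this height: the blind forecast of 52.0 kcal/mol for the barrier in electronic energy at B97-D3/def2-mSVP in the gas phase (above the reactant as the data set optimised it) came out 30.4 kcal/mol too low. Comparing the two sides, the calculation gives a reaction energy of 27.1 kcal/mol in electronic energy at B97-D3/def2-mSVP in the gas phase (between the two sides as the data set optimised them). For the back reaction, in which the acid reopens the small ring, the calculation gives a reverse barrier of 55.3 kcal/mol in electronic energy at B97-D3/def2-mSVP in the gas phase (above the products as the data set optimised them together, as one complex).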